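`F[C:2]([CH:3]=[CH2:9])=[CH2:6].CNC(=O)[CH:7]=[CH2:8]`

A ring of six atoms carries every change in this reaction: C6, C2, C3 and C9 of the fluorinated diene `F[C:2]([CH:3]=[CH2:9])=[CH2:6]`, and C7 and C8 of its partner `CNC(=O)[CH:7]=[CH2:8]`. The diene has C6 and C9 at its two ends and the fluorine on C2. The partner has the methylamide group on C7 and a methylene end at C8. Two new carbon-carbon bonds must join the two ends of the diene to the two carbons of the partner, and there are two ways of pairing them.

The para pairing is drawn as `F[C:2]([CH:3]=[CH2:9])=[CH2:6].CNC(=O)[CH:7]=[CH2:8]>>CNC(=O)[C@H:7]1[CH2:9][CH:3]=[C:2](F)[CH2:6][CH2:8]1`. In it, C9-C7 and C6-C8 form, C3-C2 rises to a double bond, and C9-C3, C2-C6 and C7-C8 drop to single bonds. The meta pairing is drawn as `F[C:2]([CH:3]=[CH2:9])=[CH2:6].CNC(=O)[CH:7]=[CH2:8]>>CNC(=O)[C@@H:7]1[CH2:6][C:2](F)=[CH:3][CH2:9][CH2:8]1`. Here C9-C8 and C6-C7 form, C3-C2 rises to a double bond, and C9-C3, C2-C6 and C8-C7 drop to single bonds. Both pairings close a six-membered ring with its double bond between C3 and C2. The para product `CNC(=O)[C@H:7]1[CH2:9][CH:3]=[C:2](F)[CH2:6][CH2:8]1` has C7 and C2 opposite each other in that ring, and the meta product `CNC(=O)[C@H:7]1[CH2:8][CH2:9][CH:3]=[C:2](F)[CH2:6]1` has C6 alone between them. Each pairing comes in an exo and an endo form, which makes four paths: exo para, exo meta, endo para and endo meta.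

By bond order is meant the Wiberg bond order in the IAO basis, by charge the IAO charge, at B3LYP-D3(BJ)/def2-SVP. How far have the two new bonds come at each transition state, and how is charge spread over the carbons that are joining? How high is each barrier, and can the four paths be told apart by it? Throughout, energies are given in electronic energy at ωB97M-V/def2-TZVP//B3LYP-D3(BJ)/def2-SVP in the gas phase, unless something else is named, and a barrier is counted from the separated molecules.

The exo para path joins C9 to C7 and C6 to C8. Its saddle point has lengths of 2.44 Å for C9-C7 and 2.10 Å for C6-C8 at the transition state of the exo para path, with -0.29 e on C6 and -0.22 e on C7. The calculation assigns this structure a 17.9 kcal/mol barrier in electronic energy above the separated molecules at ωB97M-V/def2-TZVP//B3LYP-D3(BJ)/def2-SVP in the gas phase on the exo para path.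

The exo meta path joins C9 to C8 and C6 to C7. The optimised structure has lengths of 2.10 Å for C9-C8 and 2.42 Å for C6-C7 at the transition state of the exo meta path, with -0.31 e on C6 and -0.19 e on C7. It comes with an 18.4 kcal/mol barrier in electronic energy above the separated molecules at ωB97M-V/def2-TZVP//B3LYP-D3(BJ)/def2-SVP in the gas phase on the exo meta path.

The endo para path makes the same two bonds as the exo para path, under its other name. Its saddle point shows lengths of 2.42 Å for C9-C7 and 2.13 Å for C6-C8 at the transition state of the endo para path, with -0.30 e on C6 and -0.21 e on C7. Computed, this structure has a 19.1 kcal/mol barrier in electronic energy above the separated molecules at ωB97M-V/def2-TZVP//B3LYP-D3(BJ)/def2-SVP in the gas phase on the endo para path.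

The endo meta path makes the two bonds of the exo meta path. Here the saddle point has lengths of 2.12 Å for C9-C8 and 2.40 Å for C6-C7 at the transition state of the endo meta path, with -0.32 e on C6 and -0.19 e on C7. Its energy comes out as a 19.3 kcal/mol barrier in electronic energy above the separated molecules at ωB97M-V/def2-TZVP//B3LYP-D3(BJ)/def2-SVP in the gas phase on the endo meta path.

Now the two exo paths side by side: the barrier in electronic energy above the separated molecules at ωB97M-V/def2-TZVP//B3LYP-D3(BJ)/def2-SVP in the gas phase of the exo meta path and that of the exo para path lie 0.5 kcal/mol apart, which counts as about the same. The exo para path and the exo meta path lie too close to name a winner. For the para pairing under its two names, from the exo para path to the endo para path the barrier in electronic energy above the separated molecules at ωB97M-V/def2-TZVP//B3LYP-D3(BJ)/def2-SVP in the gas phase goes up by 1.2 kcal/mol, from 17.9 kcal/mol to 19.1 kcal/mol. Across both changes of name and pairing, from the exo para path to the endo meta path the barrier in electronic energy above the separated molecules at ωB97M-V/def2-TZVP//B3LYP-D3(BJ)/def2-SVP in the gas phase goes up by 1.4 kcal/mol, from 17.9 kcal/mol to 19.3 kcal/mol. Within the meta pairing, the barrier in electronic energy above the separated molecules at ωB97M-V/def2-TZVP//B3LYP-D3(BJ)/def2-SVP in the gas phase on the exo meta path, 18.4 kcal/mol, and that on the endo meta path, 19.3 kcal/mol, are about the same. Of the two endo paths, the barrier in electronic energy above the separated molecules at ωB97M-V/def2-TZVP//B3LYP-D3(BJ)/def2-SVP in the gas phase on the endo meta path, 19.3 kcal/mol, and that on the endo para path, 19.1 kcal/mol, are about the same. All four barriers lie within a range of 1.4 kcal/mol between the lowest and the highest value of the barrier in electronic energy above the separated molecules at ωB97M-V/def2-TZVP//B3LYP-D3(BJ)/def2-SVP in the gas phase in the series.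

What of the products? In rising order of the reaction energy in electronic energy between the separate, relaxed molecules of the two sides at ωB97M-V/def2-TZVP//B3LYP-D3(BJ)/def2-SVP in the gas phase: the endo meta path, -47.3 kcal/mol, and the endo para path, -47.3 kcal/mol, and the exo meta path, -47.3 kcal/mol, and the exo para path, -47.3 kcal/mol, about the same.

Where along the reaction coordinate do the saddle points stand? The transition state is early in all four paths. Which of the two new bonds has come further on the exo para path? C6-C8 is further along than C9-C7 at the transition state of the exo para path.

The geometry's own functional and basis set give the exo para path an 11.4 kcal/mol barrier in electronic energy above the separated molecules at B3LYP-D3(BJ)/def2-SVP in the gas phase on the exo para path. The exo meta path there has an 11.9 kcal/mol barrier in electronic energy above the separated molecules at B3LYP-D3(BJ)/def2-SVP in the gas phase on the exo meta path.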